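Start with the groups on the reacting atoms, as drawn: `Fc1ccc([N:4]=[N+:8]=[N-:1])cc1.C[C:9]#[C:3]C(F)(F)F>>C[c:9]1[n:4](-c2ccc(F)cc2)[n:8][n:1][c:3]1C(F)(F)F`. On the azide, N4 carries the para-fluorophenyl ring, N8 is the middle nitrogen and N1 is the terminal one, with no substituent. On the alkyne, C9 carries a methyl group and C3 a trifluoromethyl group. Two bonds form, N4-C9 and N1-C3. The product has a five-membered ring of three adjacent nitrogens and two carbons. In it the methyl-bearing C9 is bonded to N4, the nitrogen with the aryl ring, and the trifluoromethyl-bearing C3 is bonded to N1.

The step drawn here, read from left to right, is a 1,3-dipolar cycloaddition of an azide to an alkyne.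

The forecaster reasoned that pi bonds were traded for sigma bonds with no bond fully broken. It expected a strongly negative reaction energy from the new five-membered ring. The forecaster thought aryl azides sluggish partners. It reasoned that the trifluoromethyl group on C3 should speed the reaction compared with a plain dialkyl alkyne. It also expected a cost for the loss of linearity at both alkyne carbons. The forecaster concluded with one figure for the barrier and one for the reaction energy.

Now the climb itself. The level is ωB97M-V/def2-TZVP//B3LYP-D3(BJ)/def2-SVP in the gas phase and the energies are given in electronic energy, unless something else is named; a barrier is counted from the separated molecules. The calculation gives a barrier of 18.3 kcal/mol in electronic energy above the separated molecules at ωB97M-V/def2-TZVP//B3LYP-D3(BJ)/def2-SVP in the gas phase. The blind forecast of 23.0 kcal/mol for the barrier in electronic energy above the separated molecules at ωB97M-V/def2-TZVP//B3LYP-D3(BJ)/def2-SVP in the gas phase was 4.7 kcal/mol too high.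

Next, the starting point of the count. The same saddle point comes out at a barrier of 23.8 kcal/mol in electronic energy above the complex of the two partners at ωB97M-V/def2-TZVP//B3LYP-D3(BJ)/def2-SVP in the gas phase. Counted from the complex of the two partners the barrier in electronic energy at B3LYP-D3(BJ)/def2-SVP in the gas phase is 7.5 kcal/mol higher than counted from the separated molecules. The depth of the complex is no sharp number here: in a double-zeta basis close partners borrow each other's basis functions, and that lowers both the complex and the transition state by a few kcal/mol against the separated molecules.

Now the level of theory. With the saddle point and the minima on both sides kept as optimised at B3LYP-D3(BJ)/def2-SVP, the barrier in electronic energy above the separated molecules in the gas phase comes to 13.3 kcal/mol at B3LYP-D3(BJ)/def2-SVP, 11.7 kcal/mol at B3LYP-D3(BJ)/6-31G(d), 17.2 kcal/mol at ωB97X-D/def2-SVP, 20.8 kcal/mol at ωB97X-D/def2-TZVP and 18.3 kcal/mol at ωB97M-V/def2-TZVP. I want the shifts one by one for later. Set against B3LYP-D3(BJ)/def2-SVP, B3LYP-D3(BJ)/6-31G(d)//B3LYP-D3(BJ)/def2-SVP lowers the barrier, counted from the separated molecules, by 1.6 kcal/mol, both in electronic energy in the gas phase. Then, set against B3LYP-D3(BJ)/def2-SVP, ωB97X-D/def2-SVP//B3LYP-D3(BJ)/def2-SVP raises the barrier, counted from the separated molecules, by 3.9 kcal/mol, both in electronic energy in the gas phase. Then, set against B3LYP-D3(BJ)/def2-SVP, ωB97X-D/def2-TZVP//B3LYP-D3(BJ)/def2-SVP raises the barrier, counted from the separated molecules, by 7.5 kcal/mol, both in electronic energy in the gas phase.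

Last come the solvent models, two for each solvent. Going from the gas phase to a conductor-like polarizable continuum model of acetonitrile at B3LYP-D3(BJ)/def2-SVP, in electronic energy, moves the barrier, counted from the separated molecules, by 0.8 kcal/mol, which counts as about the same; going from the gas phase to the SMD (solvation model based on density) continuum model of acetonitrile at B3LYP-D3(BJ)/def2-SVP, in electronic energy, moves the barrier, counted from the separated molecules, by 0.1 kcal/mol, which counts as about the same. Then the second solvent, again with both models. Going from the gas phase to a conductor-like polarizable continuum model of toluene at B3LYP-D3(BJ)/def2-SVP, in electronic energy, moves the barrier, counted from the separated molecules, by 0.5 kcal/mol, which counts as about the same; going from the gas phase to the SMD (solvation model based on density) continuum model of toluene at B3LYP-D3(BJ)/def2-SVP, in electronic energy, moves the barrier, counted from the separated molecules, by 0.2 kcal/mol, which counts as about the same.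

Now where the step leads. The step has a reaction energy of -73.6 kcal/mol in electronic energy between the separate, relaxed molecules of the two sides at ωB97M-V/def2-TZVP//B3LYP-D3(BJ)/def2-SVP in the gas phase. The blind forecast of -66.0 kcal/mol for the reaction energy in electronic energy between the separate, relaxed molecules of the two sides at ωB97M-V/def2-TZVP//B3LYP-D3(BJ)/def2-SVP in the gas phase was 7.6 kcal/mol too high. The path has a reaction energy of -68.2 kcal/mol in electronic energy between the minima at the two ends of the path at ωB97M-V/def2-TZVP//B3LYP-D3(BJ)/def2-SVP in the gas phase. It also has a reaction energy of -64.4 kcal/mol in electronic energy between the minima at the two ends of the path at B3LYP-D3(BJ)/def2-SVP in the gas phase.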